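Student: When someone quotes the barrier of a ring closure like this one, which number do they mean?

Tutor: Let's begin with the drawing: `O=[C:3]=[CH:8]/[CH:4]=[CH:7]\[CH:2]=[CH:5]\C(F)(F)F>>O=[C:3]1[CH:8]=[CH:4][CH:7]=[CH:2][C@@H:5]1C(F)(F)F`. At one end of the chain stands C3, double-bonded to the oxygen and also to C8. At the other end stands C5, which carries the trifluoromethyl group and one hydrogen. Between them lie C8, C4, C7 and C2, each with one hydrogen. C3 and C5 are the two ends of the chain, so the new bond C3-C5 closes a ring. In the same step, C8-C4 rises to a double bond and C7-C2 rises to a double bond, while C3-C8, C4-C7 and C2-C5 each drop to a single bond.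

As drawn, from left to right, this step is a six-electron ring closure of a dienylketene to a cyclohexa-2,4-dienone.

Your question now splits into three smaller ones. How high is the climb to the saddle point? Does that height stay put when another method supplies the energy for the same structures? And where does the step end in energy?

Any barrier needs its terms named, so here are ours. What follows is electronic energy at ωB97M-V/def2-TZVP on geometries from B3LYP-D3(BJ)/def2-SVP in the gas phase wherever nothing else is named, with each barrier counted from the minimum at the reactant end of the path.

For this ring closure the calculation finds a barrier of 11.7 kcal/mol in electronic energy above the minimum at the reactant end of the path at ωB97M-V/def2-TZVP//B3LYP-D3(BJ)/def2-SVP in the gas phase.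

Now turn to the method that supplies the energy. Keeping the structures of the saddle point and of the minima on both sides as B3LYP-D3(BJ)/def2-SVP gave them, the barrier in electronic energy above the minimum at the reactant end of the path in the gas phase is 8.0 kcal/mol at B3LYP-D3(BJ)/def2-SVP, 12.3 kcal/mol at M06-2X/def2-TZVP, 7.3 kcal/mol at PBE0-D3(BJ)/def2-SVP and 11.7 kcal/mol at ωB97M-V/def2-TZVP.

Each of these can also be set beside the method that supplied the structures. Set against B3LYP-D3(BJ)/def2-SVP, M06-2X/def2-TZVP//B3LYP-D3(BJ)/def2-SVP raises the barrier, counted from the minimum at the reactant end of the path, by 4.3 kcal/mol, both in electronic energy in the gas phase. The next comparison has the same reference. Set against B3LYP-D3(BJ)/def2-SVP, PBE0-D3(BJ)/def2-SVP//B3LYP-D3(BJ)/def2-SVP moves the barrier, counted from the minimum at the reactant end of the path, by 0.7 kcal/mol, which counts as about the same, both in electronic energy in the gas phase.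

That leaves the end of the path. The ring closure shows a reaction energy of -25.2 kcal/mol in electronic energy between the minima at the two ends of the path at B3LYP-D3(BJ)/def2-SVP in the gas phase. The step has a reaction energy of -25.6 kcal/mol in electronic energy between the minima at the two ends of the path at ωB97M-V/def2-TZVP//B3LYP-D3(BJ)/def2-SVP in the gas phase.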